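`C=C/[CH:1]=[N+:2](/C)[CH2-:5].[CH:7]#[CH:6]>>C=C[C@@H:1]1[N:2](C)[CH2:5][CH:6]=[CH:7]1`

`C/[N+:2]([CH2-:5])=[CH:1]/[C:3](C)=O.[CH:7]#[CH:6]>>C[N:2]1[CH2:5][CH:6]=[CH:7][C@@H:1]1[C:3](C)=O`

The pair shown is made of two reactions of a single class: from left to right as drawn, a 1,3-dipolar cycloaddition of an azomethine ylide to an alkyne each time.

Both reactions share their alkyne and their ring atoms: in the vinyl member and in the acetyl member alike, the left-hand side holds two separate molecules, an azomethine ylide with the chain C1, N2, C5 and the alkyne with its triple bond C7-C6. N2 carries a formal positive charge there and C5 a formal negative charge. The right-hand side holds one molecule, a five-membered ring of C1, N2, C5, C6 and C7, and neither formal charge remains. Two bonds are new on that side, C1-C7 and C5-C6. The double bond C1-N2 of the left-hand side is a single bond on the right-hand side, and the triple bond C7-C6 is a double bond. One group separates the members: a vinyl group in the vinyl member, and an acetyl group, attached through its carbon C3, in the acetyl member. On both sides of each reaction this group stands directly on C1, itself an atom whose bonds change.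

Neither the kind of energy nor the medium changes: each number is an electronic reaction energy in the gas phase; reaction energies are ranked with their signs, the more negative being the lower, and not ranked at 1.0 kcal/mol or less apart; reactants and products keep the structures optimised at B3LYP-D3(BJ)/def2-SVP, at whichever level their energy is computed; right-hand side less left-hand side, taken between the separate, relaxed molecules of the two sides: that is either member's reaction energy. The vinyl member has a reaction energy of -73.5 kcal/mol at B3LYP/def2-SVP, the acetyl member one of -64.1 kcal/mol, so that the vinyl member lies 9.4 kcal/mol lower. For the reaction energy at B3LYP-D3(BJ)/def2-SVP the calculation returns -78.6 kcal/mol for the vinyl member and -69.7 kcal/mol for the acetyl member: the vinyl member is lower in reaction energy by 8.9 kcal/mol. The acetyl member's reaction energy less the vinyl member's equals the energy of an exchange on paper, in which the acetyl member's reaction runs forwards and the vinyl member's backwards. The shifts from B3LYP/def2-SVP to B3LYP-D3(BJ)/def2-SVP are -5.1 kcal/mol (the vinyl member) and -5.6 kcal/mol (the acetyl member); the difference reads +9.4 kcal/mol at B3LYP/def2-SVP and +8.9 kcal/mol at B3LYP-D3(BJ)/def2-SVP and so changes by 0.5 kcal/mol. Within the class (545 counted pairs from 374 reactions), the median sizes are 7.2 kcal/mol for the shift of a reaction energy and 0.6 kcal/mol for the change of a difference; in eight pairs out of ten the change stays at 1.1 kcal/mol or less; 483 pairs can be ranked at B3LYP/def2-SVP, and at B3LYP-D3(BJ)/def2-SVP the ranking is unchanged in 462, reversed in none and lost, as too close, in 21; that count includes this pair. For one more pair from the class, the difference at B3LYP-D3(BJ)/def2-SVP can be put equal to the one at B3LYP/def2-SVP, a rule that is off by 1.1 kcal/mol or less eight times out of ten; the ranking is kept in 462 of 483 ranked pairs; one reaction energy alone shifts by 7.2 kcal/mol in the median, at least double the 0.6 kcal/mol of a difference; what is measured is the change of level, not the error of either level. This pair: a change of 0.5 kcal/mol in the difference, within the 1.1 kcal/mol that covers eight pairs in ten; at B3LYP/def2-SVP as at B3LYP-D3(BJ)/def2-SVP, the lower reaction energy belongs to the vinyl member.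

How often such an estimate holds was counted on some computed cases of the class; for further cases it may hold less often.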